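You are looking at what the forecaster saw, a single line: `C[C:4](CO)=[CH2:5].CC(C)[C:7](=[O:8])[O:9][OH:6]>>C[C@:4]1(CO)[CH2:5][O:6]1.CC(C)[C:7]([OH:8])=[O:9]`. The forecaster's first thought was that nothing charged would form on the way and that no intermediate would intervene. As drawn, from left to right, this step is an epoxidation of an alkene by a peracid (the Prilezhaev reaction). Partner A is `[CH2:5]=[C:4](C)CO`, which bears C4 and C5, and partner B is `CC(C)[C:7](=[O:8])[O:9][OH:6]`, which bears H6, O6, C7, O8 and O9.

What does a reader of structures do next? Look at the alkene carbons. C4 carries a methyl group and a hydroxymethyl group, and C5 is a methylene end. Partner A should be reasonably electron rich and nucleophilic toward the electrophilic oxygen O6. The forecaster reasoned that the methyl group would donate and that the hydroxymethyl group would withdraw mildly. It thought the hydroxymethyl group could also reach toward the peroxide or carbonyl oxygens of partner B and steady the transition state somewhat. And partner B? The forecaster judged it an ordinary aliphatic peracid of average reactivity, with the isopropyl group as a simple alkyl donor. The forecaster inferred one figure for the barrier from these points.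

What about the saddle point? The forecaster pictured the peroxide bond O6-O9 stretched past its resting length and still unbroken. It reasoned that the proton transfer would lag and that H6 would stay essentially bonded to O6. The forecaster expected the forming H6-O8 contact to be still open on that account. The forecaster concluded that the transition state would be central, because the peroxide bond would have only partly lengthened, the proton would not yet have moved and the two new carbon-oxygen bonds would be only partly formed.

Now turn to the calculation. Unless the sentence names something else, read every energy as electronic energy at ωB97M-V/def2-TZVP on geometries from B3LYP-D3(BJ)/def2-SVP in the gas phase and every barrier as measured from the separated molecules. Where do the two ends of the step lie? The calculation has a -53.0 kcal/mol reaction energy at ωB97M-V/def2-TZVP//B3LYP-D3(BJ)/def2-SVP in the gas phase, in electronic energy, between the separate, relaxed molecules of the two sides. What does it cost to bring the partners to the saddle point? The 1.7 kcal/mol of electronic energy to distort partner A, the 27.4 kcal/mol of electronic energy to distort partner B and the electronic interaction energy of -22.5 kcal/mol between them add up to the barrier of 6.6 kcal/mol in electronic energy above the separated molecules at B3LYP-D3(BJ)/def2-SVP in the gas phase. And how high is the climb? One set of structures, the saddle point and the minima on both sides as optimised at B3LYP-D3(BJ)/def2-SVP, gives a barrier in electronic energy above the separated molecules in the gas phase of 6.6 kcal/mol at B3LYP-D3(BJ)/def2-SVP, 10.3 kcal/mol at PBE0-D3(BJ)/def2-SVP, 16.7 kcal/mol at ωB97X-D/6-311+G(d,p), 20.0 kcal/mol at ωB97X-D/def2-TZVP and 20.1 kcal/mol at ωB97M-V/def2-TZVP. The blind forecast of 15.0 kcal/mol for the barrier in electronic energy above the separated molecules at ωB97M-V/def2-TZVP//B3LYP-D3(BJ)/def2-SVP in the gas phase was 5.1 kcal/mol too low.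

Which pair of frontier orbitals stands closer? The gap from the HOMO of partner A to the LUMO of partner B at B3LYP-D3(BJ)/def2-SVP, 6.5 eV, is smaller than the gap from the HOMO of partner B to the LUMO of partner A at B3LYP-D3(BJ)/def2-SVP, 8.1 eV.

Now the geometry of the saddle point. Take the peroxide bond, where the computed path has an O6-O9 distance of 1.43 Å at the reactant end of the path and an O6-O9 distance of 1.85 Å at the transition state. The forecast of 1.85 Å for O6-O9 was exactly right, which counts as a hit. For the migrating hydrogen, the optimised structure has an O6-H6 distance of 1.01 Å and an H6-O8 distance of 1.61 Å. The forecast of 1.55 Å for H6-O8 was 0.06 Å too short, which counts as a hit. On the alkene side, C4-O6 at the transition state, 2.22 Å, is longer than C5-O6, 2.02 Å.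

Next come bond orders and charges, and the bond orders are of Wiberg's kind, in the IAO basis and the charges are IAO charges, at B3LYP-D3(BJ)/def2-SVP. At the alkene carbons, the bond order of C5-O6 at the transition state, 0.35, is larger than that of C4-O6, 0.22. Around O6, the bond order of O6-O9 at the transition state, 0.50, is smaller than that of O6-H6, 0.70. The oxygen O9 carries a charge of -0.15 e on O9 at the reactant end of the path and then a charge of -0.34 e on O9 at the transition state.

How far has each bond travelled? O6-O9 stands at 48% of its change in bond order, and C5-O6 stands at 37% of its change in bond order. C4-O6 stands at 24% of its change in bond order. At the hydrogen, H6-O8 stands at 15% of its change in bond order, and O6-H6 stands at 11% of its change in bond order. The several forming and breaking bonds have made 27% of their change in bond order on average. The blind forecast that the transition state would be central does not hold: the transition state is early.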